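Groups on and next to the reacting atoms, straight from the drawing: `C[C:8](C)([CH:3](C(F)(F)F)C(F)(F)F)[N+:9](C)(C)[O-:4]>>C[C:8](C)=[C:3](C(F)(F)F)C(F)(F)F.C[N:9](C)[OH:4]`. The step drawn here, read from left to right, is a Cope elimination.

C8 carries two methyl groups and is bonded to N9 and to C3. N9 carries two methyl groups of its own as well as O4, with a formal positive charge on N9 and a formal negative charge on O4: the reactant is an amine oxide with no net charge. C3, the neighbour of C8, carries two trifluoromethyl groups and one hydrogen, H3. O4 bears no hydrogen in the reactant, and the chain that links it to H3 runs through N9, C8 and C3.

Two molecules come out of the one. H3 passes from C3 to O4: H3-C3 breaks and H3-O4 forms. C8-N9 breaks as well, and this parts the nitrogen fragment from the carbon skeleton. C3-C8 rises to a double bond. The alkene has two methyl groups at its C8 end and two trifluoromethyl groups at its C3 end. The other product is dimethylhydroxylamine, where O4 is a neutral hydroxyl oxygen and N9 a neutral amine nitrogen, and neither formal charge of the reactant remains.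

Nothing was optimised in a solvent model: the gas-phase geometries are kept, and the energy in such a model is computed on them as they are; each barrier stands above the reactant at its lowest located minimum; the level is B3LYP-D3(BJ)/def2-SVP throughout, and the kind of energy is electronic. For this step a barrier of 5.6 kcal/mol in the gas phase stands beside one of 7.6 kcal/mol in a conductor-like polarizable continuum model of acetonitrile, and the shift is +2.0 kcal/mol. With 86 steps of this class counted, the median shift of the barrier is +4.5 kcal/mol; eight of ten lie between +2.5 kcal/mol and +5.6 kcal/mol; this step does not belong to those counted and lies below that span. Turning to a further step of this class, the class's rule gives that step's barrier in the conductor-like model of acetonitrile as the one in the gas phase plus 4.5 kcal/mol, in most cases within 2.0 kcal/mol, the farthest that the span runs from its median; the margin takes up the spread of the shift: how near a continuum model comes to a real solvent is another matter. Carried out on this step, the rule gives 5.6 kcal/mol plus 4.5 kcal/mol, that is 10.1 kcal/mol; the calculation in the conductor-like model of acetonitrile gives 7.6 kcal/mol, so that 2.5 kcal/mol lies between the two, outside the margin; without the 4.5 kcal/mol of the rule the gap is 2.0 kcal/mol, the smaller of the two: here the 4.5 kcal/mol takes the estimate further off.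

How often such an estimate holds was counted on some computed cases of the class; for further cases it may hold less often.

With the geometries unchanged, a better level, ωB97M-V/def2-TZVP, gives this step a gas-phase barrier of 12.8 kcal/mol.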